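Which bonds have to be made and broken in `[CH:4]#[N+:1][S-:6].C[C:9](C)=[CH:3]C1CC1>>C[C:9]1(C)[CH:4]=[N:1][S:6][C@H:3]1C1CC1`, and what is the barrier of that step?

As drawn, from left to right, this step is a 1,3-dipolar cycloaddition of a nitrile sulfide to an alkene.

Two bonds have to be made, C4-C9 and S6-C3, and none has to be broken outright. The nitrile sulfide `[CH:4]#[N+:1][S-:6]` is a chain of three heavy atoms: C4, which bears one hydrogen, is triply bonded to N1, and N1 is singly bonded to S6. N1 carries the formal positive charge and S6 the formal negative charge. The alkene `C[C:9](C)=[CH:3]C1CC1` has its double bond between C9 and C3. C9 carries two methyl groups, while C3 carries one hydrogen and a cyclopropyl group, a three-membered ring. In the product `C[C:9]1(C)[CH:4]=[N:1][S:6][C@H:3]1C1CC1`, C4-N1 drops to a double bond and C9-C3 drops to a single bond. The formal charges on N1 and S6 are gone. The new ring has five members: C9, C4, N1, S6 and C3, with sulfur and nitrogen as neighbours. C3 is drawn there as a stereocentre with one defined configuration.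

The structures are the gas-phase ones throughout, and a solvent model is laid on them in single-point calculations; one level serves throughout, B3LYP-D3(BJ)/def2-SVP, and the energies are electronic; every barrier is taken from the separated molecules. For this step a barrier of 6.5 kcal/mol in the gas phase stands beside one of 7.5 kcal/mol in a conductor-like polarizable continuum model of toluene; that makes a shift of +1.0 kcal/mol. With 570 steps of this class counted, the shift of the barrier has +1.4 kcal/mol as its median and +0.9 kcal/mol to +2.3 kcal/mol as the span of eight in ten; this step belongs to those counted and lies within that span. For a further step that belongs to this class, the barrier in the gas phase plus 1.4 kcal/mol serves as the estimate of the one in the conductor-like model of toluene; that estimate has a margin of 0.9 kcal/mol, the span's greatest distance from the median; the margin tells how well the one medium's barrier can stand in for the other's, nothing on the continuum model's accuracy; more than half of the median shift is margin here (0.9 kcal/mol of 1.4 kcal/mol): the direction carries to a further step, the size much less so. Carried out on this step, the rule gives 6.5 kcal/mol plus 1.4 kcal/mol, that is 7.9 kcal/mol, beside 7.5 kcal/mol computed in the conductor-like model of toluene, a distance of 0.4 kcal/mol, inside the margin; with nothing added the gap would be 1.0 kcal/mol.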